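Notes to self on the acyl shift in `C[C:6](=O)[CH:1](C)[N:4]=[O:9]`. Start with what is drawn. C1 is a carbon with one hydrogen, and it carries a methyl group, the nitroso nitrogen N4 and the carbonyl carbon C6. C6 has its own methyl group and its carbonyl oxygen. N4 is double-bonded to O9. In the product `C/[CH:1]=[N+:4](\[O-:9])[C:6](C)=O` the acetyl group sits on nitrogen, N4 carries a formal positive charge, O9 a formal negative one, and C1 keeps its methyl group and its hydrogen. With labels the whole thing is `C[C:6](=O)[CH:1](C)[N:4]=[O:9]>>C[C:6](=O)/[N+:4]([O-:9])=[CH:1]/C`.

The bookkeeping is short. C6-N4 forms. C1-C6 breaks. C1-N4 rises to a double bond, and N4-O9 drops to a single bond. C1, N4 and C6 are the three atoms that make up the ring of the transition state, so the acetyl carbon has to bridge two neighbouring atoms on its way across.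

What would one guess from the structures alone? The forecaster reasoned that the lone pair on N4 would reach for the carbonyl carbon C6. It thought the carbonyl oxygen would take up electron density during that attack, so that the bond to nitrogen could start while the bond to C1 was still largely there. On the sequence it therefore expected C6-N4 to change before C1-C6. The forecaster concluded that the path would pass its single transition state in two stages, addition and then cleavage. The forecaster judged that a three-membered bridge with both partial bonds should lie midway between the two open forms, so it expected a central transition state. For the height, the forecaster argued that the small ring and the loss of a carbon-carbon single bond should cost energy, while the lone pair and the carbonyl group should keep the cost below that of a homolytic route.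

Now the path itself. Two conventions to fix: unless something else is named, an energy here is an electronic energy at B3LYP-D3(BJ)/def2-SVP in the gas phase, and a barrier is counted from the minimum at the reactant end of the path, and the bond orders are of Wiberg's kind, in the IAO basis.

Where do C6 and its two partners stand near the start of the stretch? The calculation gives that at 2% of the stretch of the path in which the bonds change the electronic energy at B3LYP-D3(BJ)/def2-SVP in the gas phase is 11.3 kcal/mol above the minimum at the reactant end of the path, with C6-N4 at 2.17 Å (bond order 0.05), C1-C6 at 1.61 Å (0.86).

Next thing to look for is the top. According to the calculation, the transition state lies at 48% of the stretch of the path in which the bonds change. On its position: the blind forecast that the transition state would be central holds: judged by how far the bond changes have come, the transition state is central.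

The climb comes out as a 30.3 kcal/mol barrier in electronic energy above the minimum at the reactant end of the path at B3LYP-D3(BJ)/def2-SVP in the gas phase. Single points on the same geometries give a 33.6 kcal/mol barrier in electronic energy above the minimum at the reactant end of the path at ωB97M-V/def2-TZVP//B3LYP-D3(BJ)/def2-SVP in the gas phase. On the height: the blind forecast of 33.0 kcal/mol for the barrier in electronic energy above the minimum at the reactant end of the path at B3LYP-D3(BJ)/def2-SVP in the gas phase came out 2.7 kcal/mol too high.

How do the two bonds at C6 share the stretch? In the calculation C6-N4 is half changed at 47% of the stretch of the path in which the bonds change, and C1-C6 is half changed at 43% of that stretch. On the sequence: the blind forecast that C6-N4 would change before C1-C6 along the path stays open: the calculation does not settle it. On the shape of the path: the forecast that the path would run in two stages does not hold: along the path the bonds change in one stage.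

Finally, check where the acetyl carbon sits near the product end of the stretch, again looking at its distance to N4 and to C1. The calculation gives that at 98% of the stretch of the path in which the bonds change the electronic energy at B3LYP-D3(BJ)/def2-SVP in the gas phase is 15.4 kcal/mol above the minimum at the reactant end of the path, with C6-N4 at 1.52 Å (bond order 0.81), C1-C6 at 2.22 Å (0.08).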